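The ring in which the bonds change has five atoms at the saddle point, and the labelled reaction shows which atoms they are: `C/[N:9]=[N+:3](\C)[N-:7]C1CCC1.Cl[C:8]#[CH:1]>>C[N:9]1[N:3](C)[N:7](C2CCC2)[CH:1]=[C:8]1Cl`.

Three of the five, N9, N3 and N7, make up the nitrogen chain of `C/[N:9]=[N+:3](\C)[N-:7]C1CCC1`. N9 and N3 each carry a methyl group, and N7 carries the cyclobutyl group. The other two, C8 and C1, are the carbons of the triple bond in `[CH:1]#[C:8]Cl`; C8 bears the chlorine and C1 the hydrogen.

Which bonds must change? Two bonds form, N9-C8 and N7-C1, one at each end of the nitrogen chain. N9-N3 drops to a single bond. C8-C1 is triple on the left of the drawing and double on the right.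

The step drawn here, read from left to right, is a 1,3-dipolar cycloaddition of an azimine to an alkyne.

Where do the structures come from? The saddle point and the minima on both sides were optimised at B3LYP-D3(BJ)/def2-SVP, and every other level here is a single point on those geometries. Two questions stay open: how high is the barrier at the geometry's own level, and what do the other levels give for the same structures?

Throughout, energies are given in electronic energy at B3LYP-D3(BJ)/def2-SVP in the gas phase, unless something else is named, and a barrier is counted from the separated molecules.

Take the geometry's own level. The calculation finds a barrier in electronic energy above the separated molecules at B3LYP-D3(BJ)/def2-SVP in the gas phase that comes to 11.3 kcal/mol. For the whole step, from the two molecules on the left to the ring on the right, it has a reaction energy in electronic energy between the separate, relaxed molecules of the two sides at B3LYP-D3(BJ)/def2-SVP in the gas phase that comes to -60.1 kcal/mol.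

What does a change of basis set do to these numbers? The single point with the second basis set has a barrier in electronic energy above the separated molecules at B3LYP-D3(BJ)/def2-TZVP//B3LYP-D3(BJ)/def2-SVP in the gas phase that comes to 15.4 kcal/mol. Its counterpart for the whole step is a reaction energy in electronic energy between the separate, relaxed molecules of the two sides at B3LYP-D3(BJ)/def2-TZVP//B3LYP-D3(BJ)/def2-SVP in the gas phase that comes to -52.3 kcal/mol. How large is the shift in the barrier? Going from B3LYP-D3(BJ)/def2-SVP to B3LYP-D3(BJ)/def2-TZVP//B3LYP-D3(BJ)/def2-SVP, in electronic energy in the gas phase, raises the barrier, counted from the separated molecules, by 4.1 kcal/mol.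

The last question concerns a change of functional, with the basis set of the geometry's own level kept. This single point has a barrier in electronic energy above the separated molecules at PBE0-D3(BJ)/def2-SVP//B3LYP-D3(BJ)/def2-SVP in the gas phase that comes to 10.2 kcal/mol. For the whole step it comes with a reaction energy in electronic energy between the separate, relaxed molecules of the two sides at PBE0-D3(BJ)/def2-SVP//B3LYP-D3(BJ)/def2-SVP in the gas phase that comes to -68.0 kcal/mol. And the shift in the barrier this time? Going from B3LYP-D3(BJ)/def2-SVP to PBE0-D3(BJ)/def2-SVP//B3LYP-D3(BJ)/def2-SVP, in electronic energy in the gas phase, lowers the barrier, counted from the separated molecules, by 1.1 kcal/mol.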